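The drawn structure is `Cc1ccccc1-c1cccc(C[NH:9][C@@H:6]2[CH2:3][N:1]([c:2]3nccc[n:7]3)[CH2:5][CH2:8][CH2:4]2)c1`. At its far end a methyl group sits on a benzene ring, ortho to the bond that joins this ring to a second benzene ring. The second ring carries, meta to that bond, a methylene group, and the methylene group leads to the secondary amine N9. N9 is bonded to C6, a carbon of a piperidine ring that runs C6-C3-N1-C5-C8-C4, with C4 bonded back to C6. The step is a piperidine ring leaving its chair. C6 holds the side chain and stands beside C3 and C4, while N1 stands beside C3 and C5 and carries a pyrimidine ring through C2, the carbon between N7 and the other ring nitrogen. The energies and geometries were produced by the neural network potential OrbMol v2. The drawing leaves several questions open. Which chair is the start, and which shape does the ring reach? Does N1 keep its pyramid along the way, and does the pyrimidine ring stay in line with the bonds at N1? How deep is the pucker at each point, and what does the step cost? The chair is the one in which N9 on C6 is equatorial. A chair stands at the start and a twist-boat at the end. The total of the bond angles around N1 moves from about 355° through 360° at the saddle to about 355°. The potential imitates ωB97M-V/def2-TZVPD. At the saddle point the departure from flat about N1-C2 comes to about 5°. The ring's puckering amplitude reads 0.57 Å in the transition state, against 0.57 Å in the chair and 0.76 Å in the twist-boat. Values are gas-phase electronic energy, measured from the starting minimum. The path runs over a saddle point 9.3 kcal/mol above the start. The barrier belongs to one starting conformer. The step ends 4.4 kcal/mol above its start, which leaves 4.9 kcal/mol for the reverse step. The step ends short of the inverted chair, which was left out.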